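Which bonds have to be made and broken in `C[C:5](=O)[N:9](C)/[C:2](C)=[N:3]/c1cccc(Cl)c1>>C[C:5](=O)[N:3](c1cccc(Cl)c1)/[C:2](C)=[N:9]/C`, and how high is the barrier of this step?

As drawn, from left to right, this step is a 1,3-shift of an acyl group between the two nitrogens of an amidine.

C5-N3 has to be made and C5-N9 has to be broken. C5 is the carbonyl carbon of an acetyl group: it carries a methyl group and a doubly bonded oxygen, and both stay on it throughout the step as drawn. In the reactant, C2 is the central carbon of the amidine and carries a methyl group of its own. N9 is the singly bonded nitrogen of the amidine: it has three carbon neighbours, namely C2, C5 and a methyl group, and it bears no hydrogen. N3 is the doubly bonded nitrogen, with two neighbours, C2 and an aromatic ring. That ring is a six-membered phenyl ring with one chlorine, placed meta to the ring carbon that bears N3, and it is drawn the same on both sides of the reaction. The four labelled atoms make an open chain, running from C5 through N9 and C2 to N3, with C5 and N3 at its two ends. Neither side of the reaction carries a formal charge, and reactant and product are isomers. Two further bonds change within the amidine: N9-C2 rises to a double bond and C2-N3 drops to a single bond. In the product, the new C5-N3 bond gives N3 three neighbours: the acetyl group, the aromatic ring and C2. N9 now bears C2 and its methyl group.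

Geometries from B3LYP-D3(BJ)/def2-SVP; on them electronic energies in the gas phase, barriers from the reactant at its lowest located minimum. The barrier of this step: 30.1 kcal/mol at B3LYP-D3(BJ)/def2-SVP; 29.9 kcal/mol at B3LYP-D3(BJ)/def2-TZVP; the move, -0.2 kcal/mol. Among the 51 steps of its class computed alike the median move is +0.2 kcal/mol; between -0.3 kcal/mol and +1.0 kcal/mol lie eight of ten: this step lies inside that span. The class's median move, +0.2 kcal/mol, is small: what counts on a next step of this class computed alike is the allowance: the barrier at B3LYP-D3(BJ)/def2-SVP with the median added came within 0.8 kcal/mol of the barrier at B3LYP-D3(BJ)/def2-TZVP in eight of ten or more of these steps. This step's own sum, 30.3 kcal/mol, misses its barrier at B3LYP-D3(BJ)/def2-TZVP by 0.4 kcal/mol: within the allowance; without the median added the miss is 0.2 kcal/mol; this step is itself among the 51 steps counted.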